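When one group on a triple bond changes and nothing else does, which other quantity changes along with the barrier? Before any number, the reaction has to stand in front of us, here for the bromo member: `c1ccc([N-:8][N+:5]#[CH:2])cc1.C[C:1]#[C:6]Br>>C[c:1]1[n:8](-c2ccccc2)[n:5][cH:2][c:6]1Br`. What has to be known at the outset is which atoms join. One partner, `[CH:2]#[N+:5][N-:8]c1ccccc1`, serves in all four members: a phenyl ring sits on N8, N8 is joined to N5, and N5 is joined to C2 by a triple bond as drawn, with one hydrogen on C2. The other partner carries a triple bond between C1 and C6, with a methyl group on C1. Two bonds form, C2-C6 and N8-C1, and at the transition state the reacting atoms C1, C6, C2, N5 and N8 make a ring of five atoms. The drawn product keeps the phenyl ring on N8, the methyl group on C1 and the hydrogen on C2.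

What, then, differs? The group on C6 alone, and C6 is itself a reacting atom, the carbon that takes the new bond to C2. The four partners are `C[C:1]#[C:6]Br` for the bromo member, `C[C:1]#[C:6]CO` for the hydroxymethyl member, `C[C:1]#[C:6]C(F)(F)F` for the trifluoromethyl member and `C[C:1]#[C:6]SC` for the methylthio member. Sorted by the atom bound to C6, the hydroxymethyl and trifluoromethyl members attach through carbon, the methylthio member through sulfur and the bromo member through bromine.

How high is the climb to this ring? The level is ωB97M-V/def2-TZVP//B3LYP-D3(BJ)/def2-SVP in the gas phase, the energies are given in electronic energy and a barrier is counted from the separated molecules, unless something else is named. One pair answers for two members: the barrier in electronic energy above the separated molecules at ωB97M-V/def2-TZVP//B3LYP-D3(BJ)/def2-SVP in the gas phase for the trifluoromethyl member, 4.8 kcal/mol, is lower than that for the methylthio member, 7.9 kcal/mol. The other pair answers for the remaining two: the barrier in electronic energy above the separated molecules at ωB97M-V/def2-TZVP//B3LYP-D3(BJ)/def2-SVP in the gas phase for the bromo member, 9.2 kcal/mol, and that for the hydroxymethyl member, 8.5 kcal/mol, are about the same. Across the four members the calculation spans a range of 4.4 kcal/mol between the lowest and the highest value of the barrier in electronic energy above the separated molecules at ωB97M-V/def2-TZVP//B3LYP-D3(BJ)/def2-SVP in the gas phase in the series.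

A sceptic now has to test candidates one at a time. Now the reaction energies. In rising order of the reaction energy in electronic energy between the separate, relaxed molecules of the two sides at ωB97M-V/def2-TZVP//B3LYP-D3(BJ)/def2-SVP in the gas phase: the trifluoromethyl member, -114.0 kcal/mol, and the bromo member, -113.1 kcal/mol, about the same; the hydroxymethyl member, -108.8 kcal/mol, and the methylthio member, -108.3 kcal/mol, about the same. Does the reaction energy go along with the barrier here?

Among the four members, in two of the three pairs that differ in both, the lower barrier in electronic energy above the separated molecules at ωB97M-V/def2-TZVP//B3LYP-D3(BJ)/def2-SVP in the gas phase goes with the lower reaction energy between the separate, relaxed molecules of the two sides, in the other one with the higher: the two do not go one way together; in one further pair the barrier differs though the reaction energy does not.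

Next comes the geometry at the transition state. The optimised structures have N8-C1 at 2.65 Å at the transition state of the bromo member and N8-C1 at 2.57 Å at the transition state of the hydroxymethyl member. The other two members show N8-C1 at 2.58 Å at the transition state of the trifluoromethyl member and N8-C1 at 2.54 Å at the transition state of the methylthio member. Does the N8-C1 distance at the transition state go along with the barrier here?

Among the four members, in two of the three pairs that differ in both, the lower barrier in electronic energy above the separated molecules at ωB97M-V/def2-TZVP//B3LYP-D3(BJ)/def2-SVP in the gas phase goes with the shorter N8-C1 distance at the transition state, in the other one with the longer: the two do not go one way together; in one further pair the barrier differs though that distance does not.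

The remaining thing to ask about is how far the bonds have come. By bond order is meant the Wiberg bond order in the IAO basis, at B3LYP-D3(BJ)/def2-SVP. Where on the path does the saddle point lie? The transition state is early in all four members. Take the bromo member: C2-C6 has made 17% of its change in bond order at the transition state of the bromo member, and N8-C1 has made 10% of its change in bond order. Now the trifluoromethyl member: C2-C6 has made 17% of its change in bond order at the transition state of the trifluoromethyl member, and N8-C1 has made 12% of its change in bond order. How evenly do the two new bonds change in each member? The calculation assigns a synchronicity of 0.75 at the transition state of the bromo member and a synchronicity of 0.79 at the transition state of the hydroxymethyl member. Beside these stand a synchronicity of 0.81 at the transition state of the trifluoromethyl member and a synchronicity of 0.82 at the transition state of the methylthio member.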